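Take the ring on the left of this reaction: `N#C[C@@H:1]1[C:4](=O)[CH:9]=[C:8]1OC(F)(F)F>>N#C/[CH:1]=[C:8](/OC(F)(F)F)[CH:9]=[C:4]=O`. C1 carries the cyano group and one hydrogen, and it is the stereocentre of the ring as drawn. C4, next to it, is the ketone carbon. C9 carries one hydrogen, and C8 carries the trifluoromethoxy group through its oxygen. The two substituents therefore stand on neighbouring ring carbons, C1 and C8. I read the reactant as a cyclobutenone, a four-membered carbon ring with one ketone and one carbon-carbon double bond. That double bond lies between C9 and C8.

Now the right-hand side. The ring is gone, and the carbons make up an open chain running C1, C8, C9, C4, with the cyano group at one end and the ketone oxygen at the other. Nothing has been added and nothing has left: the product is an isomer of the reactant, with the same hydrogens on C1 and C9 and the trifluoromethoxy group still on C8.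

What has to happen to get there? The ring bond missing on the right is C4-C1, the one between the ketone carbon and the carbon bearing the cyano group. C4-C1 breaks. The double bond of the ring has to shift as well: C8-C1 rises to a double bond, C9-C8 drops to a single bond, and C4-C9 rises to a double bond. C4 keeps its oxygen and ends up with two double bonds, one to oxygen and one to C9, and that is the ketene unit of the product. The two substituents now sit on the two ends of the double bond between C8 and C1, and the stereocentre at C1 is gone. What I want to know is how high the pass is for this ring opening.

Each number in a solvent rests on single points at the gas-phase geometries, in electronic energy at B3LYP-D3(BJ)/def2-SVP, and is set against the gas phase; the barrier is counted from the minimum at the reactant end of the path; up to 0.5 kcal/mol counts as about the same. The path runs from the closed cyclobutenone to the open vinylketene. For this ring opening the calculation finds a barrier of 18.2 kcal/mol in the gas phase. In acetonitrile the conductor-like model raises the barrier by 0.4 kcal/mol and SMD raises it by 0.9 kcal/mol: the first counts as about the same as in the gas phase. In toluene the conductor-like model raises the barrier by 0.3 kcal/mol and SMD raises it by 0.8 kcal/mol: the first counts as about the same as in the gas phase. Acetonitrile and toluene leave the barrier about where the other does, 0.1 kcal/mol apart, both in the conductor-like model. Charges are IAO charges. The labelled atoms are the ring carbons C1, C4, C9 and C8 of the reactant: C4-C1 breaks, C8-C1 and C4-C9 each rise to a double bond, and C9-C8 drops to a single bond. Signs aside, the labelled atoms bear 0.25 e more charge at the transition state than at the reactant end of the path. In every 100 steps computed alike whose labelled atoms bear over 0.10 e more charge, signs aside, at the transition state, acetonitrile in the conductor-like model lowers the barrier in 64, raises it in 16 and leaves it about the same in 20: this step belongs to the 20 with about the same barrier; in SMD acetonitrile raises this step's barrier.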